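In `COc1cccc([C:8]#[N+:1][O-:7])c1.N#C[C:5]#[C:3]C#N>>COc1cccc(-[c:8]2[n:1][o:7][c:3](C#N)[c:5]2C#N)c1`, C8 carries a phenyl ring with a methoxy group meta to it and is joined to N1, which bears a formal positive charge, while O7 on N1 bears a formal negative charge. On the other partner, C3 and C5 each carry one cyano group, and the two halves of that molecule are alike. Two bonds form, C8-C5 and O7-C3, and the drawn product holds a five-membered ring of C8, N1, O7, C3 and C5. The step drawn here, read from left to right, is a 1,3-dipolar cycloaddition of a nitrile oxide to an alkyne.

The forecaster reasoned that the two cyano groups would leave the alkyne very electron poor with its empty orbital pulled low, and that it should pair well with the nitrile oxide. The forecaster expected a barrier below that of an unactivated alkyne. The forecaster argued that two pi bonds, one of the nitrile oxide and one of an energy-rich alkyne, would give way to two sigma bonds in a new heterocycle, and it expected the step to release energy.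

Here the level is ωB97M-V/def2-TZVP//B3LYP-D3(BJ)/def2-SVP in the gas phase, energies are told in electronic energy and a barrier is measured from the separated molecules, save where something else is named. At the transition state the reacting atoms form a ring of five atoms. The calculation finds a barrier that comes to 9.1 kcal/mol above the separated molecules, in electronic energy at ωB97M-V/def2-TZVP//B3LYP-D3(BJ)/def2-SVP in the gas phase. The blind forecast of 8.0 kcal/mol for the barrier in electronic energy above the separated molecules at ωB97M-V/def2-TZVP//B3LYP-D3(BJ)/def2-SVP in the gas phase came out 1.1 kcal/mol too low, which counts as a hit.

The first correction is zero-point energy, which leads to a barrier that comes to 9.5 kcal/mol above the separated molecules, in electronic energy with zero-point energy at ωB97M-V/def2-TZVP//B3LYP-D3(BJ)/def2-SVP in the gas phase. Enthalpy comes next, with a barrier that comes to 9.1 kcal/mol above the separated molecules, in enthalpy at ωB97M-V/def2-TZVP//B3LYP-D3(BJ)/def2-SVP in the gas phase. Free energy is the next kind, and the barrier, counted from the separated molecules, rises by 11.6 kcal/mol when free energy (harmonic, 1 atm) takes the place of electronic energy at B3LYP-D3(BJ)/def2-SVP in the gas phase. That treatment yields a barrier that comes to 20.7 kcal/mol above the separated molecules, in free energy (harmonic, 1 atm) at ωB97M-V/def2-TZVP//B3LYP-D3(BJ)/def2-SVP in the gas phase. The treatment of low modes after Grimme gives each vibration an entropy between that of a harmonic oscillator and that of a free rotor, closer to the rotor the softer the vibration, while zero-point energy and enthalpy stay harmonic. With those low modes the step shows a barrier that comes to 21.5 kcal/mol above the separated molecules, in free energy (low modes after Grimme, 1 atm) at ωB97M-V/def2-TZVP//B3LYP-D3(BJ)/def2-SVP in the gas phase. A change of standard state gives a barrier that comes to 18.8 kcal/mol above the separated molecules, in free energy (harmonic, 1 M) at ωB97M-V/def2-TZVP//B3LYP-D3(BJ)/def2-SVP in the gas phase. The low-mode treatment at that standard state gives a barrier that comes to 19.6 kcal/mol above the separated molecules, in free energy (low modes after Grimme, 1 M) at ωB97M-V/def2-TZVP//B3LYP-D3(BJ)/def2-SVP in the gas phase.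

The step ends with a -77.4 kcal/mol reaction energy between the minima at the two ends of the path, in electronic energy at ωB97M-V/def2-TZVP//B3LYP-D3(BJ)/def2-SVP in the gas phase. It also has a -66.9 kcal/mol reaction energy between the minima at the two ends of the path, in electronic energy at B3LYP-D3(BJ)/def2-SVP in the gas phase. The calculation adds a -83.2 kcal/mol reaction energy between the separate, relaxed molecules of the two sides, in electronic energy at ωB97M-V/def2-TZVP//B3LYP-D3(BJ)/def2-SVP in the gas phase. For the reaction energy, the blind forecast of -74.0 kcal/mol for the reaction energy in electronic energy between the separate, relaxed molecules of the two sides at ωB97M-V/def2-TZVP//B3LYP-D3(BJ)/def2-SVP in the gas phase came out 9.2 kcal/mol too high.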